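Seeing a three-membered ring with a carbonyl in it, the forecaster thought at once of a ring that opens while a substituent shifts. For my own reference, the reactant is `N[C@:2]1([CH2:1]O)[C:6](=O)[CH2:4]1` and the product is `N[C:2]([C:6](=O)[CH2:1]O)=[CH2:4]`. The drawn ring holds C2, C4 and C6. C6 carries the carbonyl oxygen, and C2 carries both the amino group and the hydroxymethyl carbon C1. Reading the two structures against each other: C4-C6 breaks, C2-C1 breaks, C1-C6 forms, and C2-C4 rises to a double bond. The hydroxymethyl group ends up on the carbonyl carbon of an open chain.

The forecaster mistakenly reasoned that stretching C4-C6 would put positive character on C2 and negative character on C6, though any charges from stretching that bond alone would fall on its own ends, C4 and C6, and not on the saturated C2. From that mistaken premise it reasoned that the lone pair of the amino group on C2 would stabilise that positive character, so that C4-C6 should loosen cheaply and break well ahead of the other changes. The migration of C1 was expected to happen across a ring already opened on one side, so C2-C1 should be only partly broken at the transition state. The forecaster pictured C1 bridging C2 and C6. For the barrier, the forecaster argued that ring opening and the amino group's supposed help would count against the cost of an alkyl shift tied to a bond scission. It thought the release of energy would pull the C2-C1 coordinate toward the reactant side but would leave C4-C6 stretched, and it guessed a central transition state overall.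

Now the calculation, geometry before energy. The reacting atoms form a ring of four atoms at the saddle point. Starting from C2-C1 at 1.52 Å at the reactant end of the path, the migrating bond reaches C2-C1 at 2.22 Å at the transition state. The forecast of 1.90 Å for C2-C1 was 0.32 Å too short. The ring bond starts as C4-C6 at 1.47 Å at the reactant end of the path, and the optimised saddle point has C4-C6 at 1.55 Å at the transition state. On this ring bond, the forecast of 2.20 Å for C4-C6 was 0.65 Å too long. The new bond appears as C1-C6 at 1.83 Å, on its way to C1-C6 at 1.52 Å at the product end of the path.

Next question: how far has each bond come? A note on definitions: the charges are IAO charges and the bond orders are of Wiberg's kind, in the IAO basis, at B3LYP-D3(BJ)/def2-SVP. By that measure C2-C1 has made 78% of its change in bond order at the transition state, and C1-C6 has made 52% of its change in bond order. For the ring bond, C4-C6 has made 12% of its change in bond order. Along the whole route, along the path C2-C1 changes before C4-C6, and along the path C1-C6 changes before C4-C6. The forecast that C4-C6 would break well ahead of the other changes does not hold. Averaging, the three forming and breaking bonds have made 47% of their change in bond order on average at the transition state. As to where the saddle point sits, the blind forecast that the transition state would be central holds: the transition state is central.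

Finally the energies. Convention for these notes: unless something else is named, an energy here is an electronic energy at ωB97M-V/def2-TZVP on geometries from B3LYP-D3(BJ)/def2-SVP in the gas phase, and a barrier is counted from the minimum at the reactant end of the path. The step ends with a reaction energy of -26.7 kcal/mol in electronic energy between the minima at the two ends of the path at ωB97M-V/def2-TZVP//B3LYP-D3(BJ)/def2-SVP in the gas phase. Two other functionals give a 43.1 kcal/mol barrier in electronic energy above the minimum at the reactant end of the path at B3LYP-D3(BJ)/def2-SVP in the gas phase and a 45.2 kcal/mol barrier in electronic energy above the minimum at the reactant end of the path at M06-2X/def2-TZVP//B3LYP-D3(BJ)/def2-SVP in the gas phase. The reference value is a 46.9 kcal/mol barrier in electronic energy above the minimum at the reactant end of the path at ωB97M-V/def2-TZVP//B3LYP-D3(BJ)/def2-SVP in the gas phase. The blind forecast of 36.0 kcal/mol for the barrier in electronic energy above the minimum at the reactant end of the path at ωB97M-V/def2-TZVP//B3LYP-D3(BJ)/def2-SVP in the gas phase was 10.9 kcal/mol too low.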